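`c1ccc([N-:6][N+:3]#[CH:2])cc1.FC(F)(F)C[C:1]#[CH:4]>>FC(F)(F)C[c:1]1[cH:2][n:3][n:6](-c2ccccc2)[cH:4]1`

`c1ccc([N-:6][N+:3]#[CH:2])cc1.c1coc(C[C:1]#[CH:4])n1>>c1ccc(-[n:6]2[n:3][cH:2][c:1](Cc3ncco3)[cH:4]2)cc1`

Each of the two reactions drawn here, read from left to right, is a 1,3-dipolar cycloaddition of a nitrile imine to an alkyne.

One group separates these two reactions, and it stands at the end of the side chain on the alkyne: the trifluoromethyl member has a trifluoromethyl group there, and the oxazol-2-yl member has an oxazol-2-yl ring, a five-membered ring with one oxygen and one nitrogen, attached through the carbon between those two atoms. The rest of the drawing is common to both. The nitrile imine is the same molecule in each: a phenyl ring sits on N6, which carries the formal negative charge; N6 is bonded to N3, which carries the formal positive charge; and N3 is triple-bonded to C2, a carbon with one hydrogen. The alkyne is terminal: C4 carries the hydrogen and C1 carries a methylene group. Two bonds form, C2-C1 and N6-C4, and no bond is drawn as breaking. C2-N3 and C1-C4, triple in the reactants, are ring bonds in the product. C1 takes part in a new bond, the methylene stands next to C1, and the changed group stands one atom beyond the methylene. Each product is a pyrazole, a five-membered ring of C1, C2, N3, N6 and C4, with the phenyl group on N6 and the side chain on C1; C2 and C4 each keep one hydrogen.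

Gaps of 1.0 kcal/mol or less are left uncalled; for either member a barrier is the height above the separated molecules; the geometries come from B3LYP-D3(BJ)/def2-SVP for both kinds of energy, the harmonic frequencies from the same level; the numbers compared are barriers at B3LYP-D3(BJ)/def2-SVP in the gas phase; a free energy here means 298.15 K and an ideal gas at 1 atm for every molecule; two freely moving molecules have become one body at the saddle point, which trades translation and rotation for vibration, and the free energy counts this trade where the electronic energy does not.

In electronic energy, the trifluoromethyl member has a barrier of 5.5 kcal/mol and the oxazol-2-yl member one of 3.2 kcal/mol; between the two lies a gap of 2.3 kcal/mol, the oxazol-2-yl member being the lower.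

For the trifluoromethyl member the barrier in free energy is 17.6 kcal/mol, for the oxazol-2-yl member it is 16.2 kcal/mol, a gap of 1.4 kcal/mol with the oxazol-2-yl member as the lower.

Between electronic energy and free energy the two barriers move by +12.1 kcal/mol (the trifluoromethyl member) and +13.0 kcal/mol (the oxazol-2-yl member); with its sign, as the oxazol-2-yl member's barrier less the trifluoromethyl member's, the gap reads -2.3 kcal/mol and then -1.4 kcal/mol: a move of 0.9 kcal/mol.

With 35 pairs of 56 reactions of this class counted, the same change of the kind of energy moves a barrier by 12.4 kcal/mol in the median and a pair's gap by 0.4 kcal/mol, sizes without sign; eight of ten gaps move by 0.8 kcal/mol or less; of the 20 pairs whose gap is called in electronic energy, the order is kept in free energy by 14, turned round by none and too close to call for 6; this pair is one of those counted.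

Turning to a further pair of the class, the gap in electronic energy carries over to free energy as it is, within 0.8 kcal/mol in eight cases of ten; a barrier by itself moves by 12.4 kcal/mol in the median, at least twice as far as a gap (0.4 kcal/mol); the 0.8 kcal/mol comes from the spread of the gaps' moves and holds nothing of the error of the harmonic treatment.

For this pair the gap's move is 0.9 kcal/mol: beyond the 0.8 kcal/mol of eight in ten; the pair's order holds: the oxazol-2-yl member has the lower barrier in electronic energy and in free energy.

How often such an estimate holds was counted on some computed cases of the class; for further cases it may hold less often.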